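`C[C:9]1=[CH:4]C[CH:5]=[CH:7]1.O=C/[CH:2]=[CH:6]/Cl`

Let us start with the ring in which the bonds change: at the saddle point the reacting atoms C4, C9, C7, C5, C6 and C2 close a ring of six atoms. We draw the two molecules side by side, `C[C:9]1=[CH:4]C[CH:5]=[CH:7]1` and `O=C/[CH:2]=[CH:6]/Cl`. In the cyclic partner, C9 carries the methyl group and is double-bonded to C4, while C7 is double-bonded to C5, and C9-C7 is the single bond between the two double bonds, held s-cis by the ring. In the open-chain partner, C2 bears the aldehyde group and C6 bears the chlorine.

Now we read the product, `C[C:9]1=[CH:7][C@H:5]2C[C@@H:4]1[C@H:2](C=O)[C@H:6]2Cl`. C4-C2 forms and C5-C6 forms. C9-C7 rises to a double bond. C4-C9 drops to a single bond, C7-C5 drops to a single bond, and C2-C6 drops to a single bond. The approach we are looking at is the exo one.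

All geometries on the board, the saddle point and the minima on both sides, were optimised at B3LYP-D3(BJ)/def2-SVP; every other level is a single point on those structures. So we have questions. How high is the barrier at the geometry's own level? What does the same saddle point give with the other basis set, and what with the other functional? And what becomes of the reaction energy each time?

Before any number, the convention: what follows is electronic energy at B3LYP-D3(BJ)/def2-SVP in the gas phase wherever nothing else is named, with each barrier counted from the separated molecules. For the step as optimised, the calculation finds a barrier of 7.6 kcal/mol in electronic energy above the separated molecules at B3LYP-D3(BJ)/def2-SVP in the gas phase. Across to the bicyclic product we have a reaction energy of -28.9 kcal/mol in electronic energy between the separate, relaxed molecules of the two sides at B3LYP-D3(BJ)/def2-SVP in the gas phase.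

We keep the functional and change the basis set. The single points yield a barrier of 12.3 kcal/mol in electronic energy above the separated molecules at B3LYP-D3(BJ)/def2-TZVP//B3LYP-D3(BJ)/def2-SVP in the gas phase. Set against the starting level, going from B3LYP-D3(BJ)/def2-SVP to B3LYP-D3(BJ)/def2-TZVP//B3LYP-D3(BJ)/def2-SVP, in electronic energy in the gas phase, raises the barrier, counted from the separated molecules, by 4.6 kcal/mol. For the whole step this level has a reaction energy of -21.4 kcal/mol in electronic energy between the separate, relaxed molecules of the two sides at B3LYP-D3(BJ)/def2-TZVP//B3LYP-D3(BJ)/def2-SVP in the gas phase.

Then we return to the starting basis set and change the functional. Here we get a barrier of 5.3 kcal/mol in electronic energy above the separated molecules at PBE0-D3(BJ)/def2-SVP//B3LYP-D3(BJ)/def2-SVP in the gas phase. With it comes a reaction energy of -38.8 kcal/mol in electronic energy between the separate, relaxed molecules of the two sides at PBE0-D3(BJ)/def2-SVP//B3LYP-D3(BJ)/def2-SVP in the gas phase. As for the shift, going from B3LYP-D3(BJ)/def2-SVP to PBE0-D3(BJ)/def2-SVP//B3LYP-D3(BJ)/def2-SVP, in electronic energy in the gas phase, lowers the barrier, counted from the separated molecules, by 2.4 kcal/mol. Outside that comparison, ωB97M-V/def2-TZVP, which benchmarks usually find more accurate, gives this step a barrier of 14.2 kcal/mol and a reaction energy of -31.7 kcal/mol on the same geometries.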